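How high is the barrier of the step below, and how far does that number differ from level to level?

The ring of `O=c1o[cH:9][cH:1][cH:6][cH:3]1` holds a carbonyl carbon and an oxygen side by side. C3 is bonded to that carbonyl carbon and C9 to the ring oxygen, while C1 and C6 stand between them and carry hydrogen alone. In `C/[CH:2]=[CH:7]/C` the double bond joins C2 to C7, and each of these two carbons carries one methyl group. The reaction as drawn is `O=c1o[cH:9][cH:1][cH:6][cH:3]1.C/[CH:2]=[CH:7]/C>>C[C@@H:2]1[C@H:3]2C(=O)O[C@H:9]([CH:1]=[CH:6]2)[C@H:7]1C`. As drawn, from left to right, this step is a Diels-Alder reaction of a 2-pyrone with an alkene. Two bonds form: C3-C2 and C9-C7. In the old ring C6-C1 rises to a double bond, C3-C6 drops to a single bond and C1-C9 drops to a single bond. In the alkene C2-C7 drops to a single bond. The carbonyl carbon and the ring oxygen end up as a bridge between C3 and C9 in the product.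

What remains open is how much energy the saddle point of this step lies above the two molecules, and how that figure depends on the level. The saddle point and the minima on both sides were optimised at B3LYP-D3(BJ)/def2-SVP, and every other level is a single point on those geometries. Barriers are counted from the separated molecules; unless something else is named they are given in electronic energy, in the gas phase, at B3LYP-D3(BJ)/def2-SVP.

The calculation finds a barrier of 17.9 kcal/mol above the separated molecules, in electronic energy at B3LYP-D3(BJ)/def2-SVP in the gas phase. For the whole step it has a reaction energy between the separate, relaxed molecules of the two sides, in electronic energy at B3LYP-D3(BJ)/def2-SVP in the gas phase that comes to -25.1 kcal/mol.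

Which numbers appear when only the basis set is exchanged and the functional stays? One such single point yields a barrier of 17.6 kcal/mol above the separated molecules, in electronic energy at B3LYP-D3(BJ)/6-31G(d)//B3LYP-D3(BJ)/def2-SVP in the gas phase. It comes with a reaction energy between the separate, relaxed molecules of the two sides, in electronic energy at B3LYP-D3(BJ)/6-31G(d)//B3LYP-D3(BJ)/def2-SVP in the gas phase that comes to -25.4 kcal/mol. Going from B3LYP-D3(BJ)/def2-SVP to B3LYP-D3(BJ)/6-31G(d)//B3LYP-D3(BJ)/def2-SVP, in electronic energy in the gas phase, moves the barrier, counted from the separated molecules, by 0.3 kcal/mol, which counts as about the same. The second such single point delivers a barrier of 21.7 kcal/mol above the separated molecules, in electronic energy at B3LYP-D3(BJ)/def2-TZVP//B3LYP-D3(BJ)/def2-SVP in the gas phase. Its companion is a reaction energy between the separate, relaxed molecules of the two sides, in electronic energy at B3LYP-D3(BJ)/def2-TZVP//B3LYP-D3(BJ)/def2-SVP in the gas phase that comes to -18.7 kcal/mol. Going from B3LYP-D3(BJ)/def2-SVP to B3LYP-D3(BJ)/def2-TZVP//B3LYP-D3(BJ)/def2-SVP, in electronic energy in the gas phase, raises the barrier, counted from the separated molecules, by 3.8 kcal/mol.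

What does a second functional give on that same basis set? Here the saddle point stands at a barrier of 18.1 kcal/mol above the separated molecules, in electronic energy at PBE0-D3(BJ)/def2-TZVP//B3LYP-D3(BJ)/def2-SVP in the gas phase. The two sides of the step are linked by a reaction energy between the separate, relaxed molecules of the two sides, in electronic energy at PBE0-D3(BJ)/def2-TZVP//B3LYP-D3(BJ)/def2-SVP in the gas phase that comes to -30.1 kcal/mol. Going from B3LYP-D3(BJ)/def2-SVP to PBE0-D3(BJ)/def2-TZVP//B3LYP-D3(BJ)/def2-SVP, in electronic energy in the gas phase, moves the barrier, counted from the separated molecules, by 0.2 kcal/mol, which counts as about the same.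

The last two levels share a third functional, and the first of them keeps the basis set of the geometry's own level. That single point yields a barrier of 20.8 kcal/mol above the separated molecules, in electronic energy at ωB97X-D/def2-SVP//B3LYP-D3(BJ)/def2-SVP in the gas phase. Beside it stands a reaction energy between the separate, relaxed molecules of the two sides, in electronic energy at ωB97X-D/def2-SVP//B3LYP-D3(BJ)/def2-SVP in the gas phase that comes to -33.1 kcal/mol. Going from B3LYP-D3(BJ)/def2-SVP to ωB97X-D/def2-SVP//B3LYP-D3(BJ)/def2-SVP, in electronic energy in the gas phase, raises the barrier, counted from the separated molecules, by 2.9 kcal/mol. The final single point, with a basis set of its own, delivers a barrier of 22.3 kcal/mol above the separated molecules, in electronic energy at ωB97X-D/6-311+G(d,p)//B3LYP-D3(BJ)/def2-SVP in the gas phase. It comes with a reaction energy between the separate, relaxed molecules of the two sides, in electronic energy at ωB97X-D/6-311+G(d,p)//B3LYP-D3(BJ)/def2-SVP in the gas phase that comes to -29.8 kcal/mol. Going from B3LYP-D3(BJ)/def2-SVP to ωB97X-D/6-311+G(d,p)//B3LYP-D3(BJ)/def2-SVP, in electronic energy in the gas phase, raises the barrier, counted from the separated molecules, by 4.4 kcal/mol.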